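Let us put the step on the board and read off the groups: `CC(=O)OC[C:10](=[C:5]=[O:2])[C:9](C)=[O:4].C[C:3]#[CH:7]>>CC(=O)OC[c:10]1[c:5](=[O:2])[cH:7][c:3](C)[o:4][c:9]1C`. C10 carries three things: the ketene carbon C5 with its oxygen O2, the carbon C9 of an acetyl group with its oxygen O4, and a methylene that bears an acetate ester. On the alkyne, C3 carries a methyl group and C7 a hydrogen. As drawn, from left to right, this step is a [4+2] cycloaddition of an alpha-oxoketene with an alkyne to a 4H-pyran-4-one. We mark O4-C3 as a new bond and C5-C7 as a new bond, and these two join the chain O4, C9, C10, C5 to the alkyne carbons. The drawn product holds a six-membered ring with one oxygen in it.

What would we expect from these structures alone? One would expect the central ketene carbon C5 to be strongly electrophilic. The forecaster reasoned that C7 is the more exposed and more nucleophilic alkyne end, and that bonding there would leave positive character on C3 next to its methyl group. The forecaster therefore expected C5-C7 to run ahead of O4-C3. The forecaster thought O4 only a modest nucleophile, so it expected the closure at oxygen to come largely past the transition state. That would make a single transition state but a path in two stages, carbon-carbon bonding and then ring closure at oxygen. The forecaster pictured a central transition state, since the leading bond should have advanced while the trailing one should have hardly begun. The forecaster assumed that an unactivated alkyne would push the barrier up, and that the stability of the pyrone would keep it moderate.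

Now we turn to the calculation. Unless something else is named, an energy here is an electronic energy at B3LYP-D3(BJ)/def2-SVP in the gas phase, and a barrier is counted from the complex of the two partners. The bond orders are of Wiberg's kind, in the IAO basis.

Where does the transition state lie on the way? The transition state comes at 32% of the stretch of the path in which the bonds change. At that saddle point we look at O4 with C3 and at C5 with C7: at 32% of the stretch of the path in which the bonds change the electronic energy at B3LYP-D3(BJ)/def2-SVP in the gas phase is 23.7 kcal/mol above the complex of the two partners, with O4-C3 at 2.37 Å (bond order 0.11), C5-C7 at 1.94 Å (0.42). For the height of this saddle point the calculation gives a 28.7 kcal/mol barrier in electronic energy above the complex of the two partners at ωB97M-V/def2-TZVP//B3LYP-D3(BJ)/def2-SVP in the gas phase. Beside it we set a 23.7 kcal/mol barrier in electronic energy above the complex of the two partners at B3LYP-D3(BJ)/def2-SVP in the gas phase. The blind forecast of 27.0 kcal/mol for the barrier in electronic energy above the complex of the two partners at B3LYP-D3(BJ)/def2-SVP in the gas phase came out 3.3 kcal/mol too high. As for the place of the saddle point, the blind forecast that the transition state would be central does not hold: the two forming bonds have made 24% of their change in bond order at the transition state, on average: by that measure (under 40% early, over 60% late) it is early; where it lies on the way, in per cent of the stretch, is another measure.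

Do C5-C7 and O4-C3 change together, or one after the other? The blind forecast that C5-C7 would change before O4-C3 along the path holds: along the path O4-C3 lags behind C5-C7. Each bond has its own mark on the stretch: C5-C7 is half changed at 38% of the stretch of the path in which the bonds change, and O4-C3 is half changed at 64% of that stretch. The blind forecast that the path would run in two stages does not hold: along the path the bonds change in one stage.

Then we return to the same two atom pairs, O4 with C3 and C5 with C7: at 75% of the stretch of the path in which the bonds change the electronic energy at B3LYP-D3(BJ)/def2-SVP in the gas phase is 3.2 kcal/mol below the complex of the two partners, with O4-C3 at 1.84 Å (bond order 0.68), C5-C7 at 1.54 Å (0.94). The point at 75% of that stretch is not the path's end: its energy stands 55.5 kcal/mol above the minimum at the product end of the path. For the step we have a reaction energy in electronic energy between the minima at the two ends of the path at B3LYP-D3(BJ)/def2-SVP in the gas phase that comes to -58.7 kcal/mol.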